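`COc1c[c:4]2c(cc1F)[c:1]([C:6](=[O:9])[O-:2])[n:10][o:5]2`

Look with me at what sits on the reacting atoms. The reactant has a five-membered ring fused to a benzene ring. C1 in that five-membered ring carries the carboxylate through C6, and C1 is joined to N10. N10 is bonded to O5, and O5 is bonded to C4 of the benzene ring. A methoxy group and a fluorine sit on the benzene ring too. Here is the reaction as drawn: `COc1c[c:4]2c(cc1F)[c:1]([C:6](=[O:9])[O-:2])[n:10][o:5]2>>COc1c[c:4]([O-:5])c([C:1]#[N:10])cc1F.[C:6](=[O:9])=[O:2]`. The step drawn here, read from left to right, is a Kemp decarboxylation, in which a 1,2-benzisoxazole-3-carboxylate loses carbon dioxide as the N-O bond breaks, drawn as one step. What changes? Two bonds break, C6-C1 and N10-O5. C1 and N10 end up as the cyano group, C6 leaves with O2 and O9 as carbon dioxide, and the negative charge, drawn on O2 in the reactant, is drawn on O5 in the product.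

So how high is the barrier? And when you quote it, which number do you mean? Settle the terms before you answer: here the level is ωB97M-V/def2-TZVP//B3LYP-D3(BJ)/ma-def2-SVP (with p functions on hydrogen) in a conductor-like polarizable continuum model of acetonitrile, energies are told in electronic energy and a barrier is measured from the reactant at its lowest located minimum, save where something else is named; the geometries were optimised in that medium too.

Begin with the bare electronic energy, where the step has a 28.7 kcal/mol barrier at ωB97M-V/def2-TZVP//B3LYP-D3(BJ)/ma-def2-SVP (with p functions on hydrogen) in a conductor-like polarizable continuum model of acetonitrile, in electronic energy, above the reactant at its lowest located minimum. Next, bring in the zero-point energy, and the calculation has a 25.8 kcal/mol barrier at ωB97M-V/def2-TZVP//B3LYP-D3(BJ)/ma-def2-SVP (with p functions on hydrogen) in a conductor-like polarizable continuum model of acetonitrile, in electronic energy with zero-point energy, above the reactant at its lowest located minimum. What does enthalpy give you? The answer is a 26.3 kcal/mol barrier at ωB97M-V/def2-TZVP//B3LYP-D3(BJ)/ma-def2-SVP (with p functions on hydrogen) in a conductor-like polarizable continuum model of acetonitrile, in enthalpy, above the reactant at its lowest located minimum. Now go on to free energy, with a 25.3 kcal/mol barrier at ωB97M-V/def2-TZVP//B3LYP-D3(BJ)/ma-def2-SVP (with p functions on hydrogen) in a conductor-like polarizable continuum model of acetonitrile, in free energy (harmonic, 1 atm), above the reactant at its lowest located minimum.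

What about the soft vibrations? The treatment of low modes after Grimme gives each vibration an entropy between that of a harmonic oscillator and that of a free rotor, the softer the vibration the closer to the rotor, while zero-point energy and enthalpy stay harmonic. With that treatment you get a 25.4 kcal/mol barrier at ωB97M-V/def2-TZVP//B3LYP-D3(BJ)/ma-def2-SVP (with p functions on hydrogen) in a conductor-like polarizable continuum model of acetonitrile, in free energy (low modes after Grimme, 1 atm), above the reactant at its lowest located minimum.

And the standard state? Switch it, and the harmonic treatment comes to a 25.3 kcal/mol barrier at ωB97M-V/def2-TZVP//B3LYP-D3(BJ)/ma-def2-SVP (with p functions on hydrogen) in a conductor-like polarizable continuum model of acetonitrile, in free energy (harmonic, 1 M), above the reactant at its lowest located minimum. The treatment of low modes comes to a 25.4 kcal/mol barrier at ωB97M-V/def2-TZVP//B3LYP-D3(BJ)/ma-def2-SVP (with p functions on hydrogen) in a conductor-like polarizable continuum model of acetonitrile, in free energy (low modes after Grimme, 1 M), above the reactant at its lowest located minimum.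

From where do you count? So far the zero has been the reactant at its lowest located minimum. The minimum at the reactant end of the path is a starting point of its own. Counted from there, the step has a 28.7 kcal/mol barrier at ωB97M-V/def2-TZVP//B3LYP-D3(BJ)/ma-def2-SVP (with p functions on hydrogen) in a conductor-like polarizable continuum model of acetonitrile, in electronic energy, above the minimum at the reactant end of the path.

Where does the step lead? The path ends with a -24.6 kcal/mol reaction energy at B3LYP-D3(BJ)/ma-def2-SVP (with p functions on hydrogen) in a conductor-like polarizable continuum model of acetonitrile, in electronic energy, between the minima at the two ends of the path. The calculation also has a -25.6 kcal/mol reaction energy at ωB97M-V/def2-TZVP//B3LYP-D3(BJ)/ma-def2-SVP (with p functions on hydrogen) in a conductor-like polarizable continuum model of acetonitrile, in electronic energy, between the minima at the two ends of the path.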